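`C[SiH:5](C)[C@H:8]1[CH:3]=[CH:9][CH:7]=[C:4]1C=O`

A: The dimethylsilyl group sits on C8, a ring carbon that also carries a hydrogen. The neighbouring ring carbon C4 carries the aldehyde group. The step as drawn is `C[SiH:5](C)[C@H:8]1[CH:3]=[CH:9][CH:7]=[C:4]1C=O>>C[SiH:5](C)[C@@:4]1(C=O)[CH:8]=[CH:3][CH:9]=[CH:7]1`.

B: Which bonds change?

A: Si5-C4 forms and Si5-C8 breaks. C8-C3 rises to a double bond, and C7-C9 rises to a double bond. C4-C7 drops to a single bond, and C9-C3 drops to a single bond. On the right of the arrow, C4 carries the silicon and the aldehyde group. The ring has five carbons on both sides of the arrow.

A: As drawn, from left to right, this step is a [1,5]-sigmatropic shift of a silyl group around a cyclopentadiene ring.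

B: What would one expect from the structures alone?

A: The forecaster reasoned that silicon would bridge two ring carbons in a three-centre arrangement, so the shift should be intrinsically easy. The aldehyde on C4 should pull electron density from that terminus and leave the bridging silicon less to bind to. The forecaster expected a barrier somewhat above that of the same ring without the aldehyde.

B: And the position of the transition state?

A: C4 would become tetrahedral and the aldehyde would lose its conjugation, so the product should lie above the reactant. The transition state should then resemble the product and lie late, with the silicon already distant from C8.

B: And the two silicon bonds?

A: The forecaster reasoned that three-centre bridging would loosen the old bond and tighten the new one together. It expected a single transition state in one continuous stage.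

B: Then let us walk the path. What are the terms?

A: For all that comes, the level is B3LYP-D3(BJ)/def2-SVP in the gas phase and the energies are given in electronic energy, unless something else is named; a barrier is counted from the minimum at the reactant end of the path. Also, bond orders are Wiberg bond orders in the IAO basis.

B: Watch Si5 between C8 and C4.

A: In the calculation, at 25% of the stretch of the path in which the bonds change the electronic energy at B3LYP-D3(BJ)/def2-SVP in the gas phase is 9.7 kcal/mol above the minimum at the reactant end of the path, with Si5-C4 at 2.48 Å (bond order 0.11), Si5-C8 at 2.02 Å (0.64).

B: Where does the transition state lie?

A: The transition state comes at 56% of the stretch of the path in which the bonds change. The blind forecast that the transition state would be late does not hold: judged by how far the bond changes have come, the transition state is central.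

B: How high is it?

A: The calculation gives a 16.2 kcal/mol barrier in electronic energy above the minimum at the reactant end of the path at B3LYP-D3(BJ)/def2-SVP in the gas phase. Beside it stands a 13.7 kcal/mol barrier in electronic energy above the minimum at the reactant end of the path at ωB97M-V/def2-TZVP//B3LYP-D3(BJ)/def2-SVP in the gas phase. The blind forecast of 17.0 kcal/mol for the barrier in electronic energy above the minimum at the reactant end of the path at B3LYP-D3(BJ)/def2-SVP in the gas phase came out 0.8 kcal/mol too high, which counts as a hit.

B: Do Si5-C8 and Si5-C4 change together or one after the other?

A: Si5-C8 and Si5-C4 are about equally far along at the transition state. Si5-C8 reaches half of its change at 53% of the stretch of the path in which the bonds change, and Si5-C4 reaches half of its change at 55% of that stretch. The blind forecast that the two bonds would change together along the path is left without a verdict here.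

B: How many stages does the path have?

A: The forecast that the path would run in one stage holds: the path runs in one stage.

B: What do Si5-C4 and Si5-C8 show past the saddle point?

A: On this stretch, at 98% of the stretch of the path in which the bonds change the electronic energy at B3LYP-D3(BJ)/def2-SVP in the gas phase is 9.2 kcal/mol above the minimum at the reactant end of the path, with Si5-C4 at 2.00 Å (bond order 0.63), Si5-C8 at 2.60 Å (0.07). At 98% of that stretch the path is not yet at its end: the energy there lies 2.3 kcal/mol above the minimum at the product end of the path. The step has a reaction energy in electronic energy between the minima at the two ends of the path at B3LYP-D3(BJ)/def2-SVP in the gas phase that comes to 6.9 kcal/mol.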